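`CC(=O)Oc1cc[c:3]([O:4][C:2](C)=[S:6])cc1`

C3-S6 has to be made and C3-O4 has to be broken. Those are the two bonds the drawing demands, and they deserve checking against the structures: `CC(=O)Oc1cc[c:3]([O:4][C:2](C)=[S:6])cc1>>CC(=O)Oc1cc[c:3]([S:6][C:2](C)=[O:4])cc1`. Read the left side atom by atom. C3 is a ring carbon, and it carries O4. O4 is joined to C2, C2 bears a methyl group, and C2 is double-bonded to S6. The ring also carries an acetate ester group on the carbon opposite C3, and that group is drawn alike on both sides. Read the right side the same way. C3 now carries S6, S6 is joined to C2, and C2 is double-bonded to O4. C2 keeps its methyl group. So O4-C2 rises to a double bond and C2-S6 drops to a single bond, while C2 stays attached to both O4 and S6.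

The step drawn here, read from left to right, is a 1,3 shift of an aryl group from oxygen to sulfur in O-aryl thiono compounds.

A drawing carries no energies and no distances, so the rest has to come from the calculation. Unless something else is named, barriers are counted from the minimum at the reactant end of the path and given in electronic energy, in the gas phase, at B3LYP-D3(BJ)/def2-SVP. By bond order is meant the Wiberg bond order in the IAO basis.

Now the bonds at C3. How long are C3-S6 and C3-O4 at a point on the way up, and how high does that point stand? 26% into the stretch of the path in which the bonds change, the electronic energy at B3LYP-D3(BJ)/def2-SVP in the gas phase stands at 33.5 kcal/mol above the minimum at the reactant end of the path; C3-S6 is 2.43 Å long (bond order 0.22), C3-O4 is 1.65 Å long (0.74).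

Next, the atoms S6 and O4 at the saddle point. Where does the transition state lie on the path? The transition state is reached at 49% of the stretch of the path in which the bonds change. And how far have C3-S6 and C3-O4 gone in bond order there? At the transition state the two forming and breaking bonds stand, on average, at 54% of their change in bond order; under 40% counts as early and over 60% as late, so it is central; the per cent of the stretch measures something else, the place on the way. How high is that saddle point? The climb to it comes out as a 42.5 kcal/mol barrier above the minimum at the reactant end of the path, in electronic energy at B3LYP-D3(BJ)/def2-SVP in the gas phase. Beside that figure stands a 44.8 kcal/mol barrier above the minimum at the reactant end of the path, in electronic energy at ωB97M-V/def2-TZVP//B3LYP-D3(BJ)/def2-SVP in the gas phase. The path runs in one stage.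

Past the saddle point, what has become of C3-S6 and C3-O4? 76% into the stretch of the path in which the bonds change, the electronic energy at B3LYP-D3(BJ)/def2-SVP in the gas phase stands at 30.2 kcal/mol above the minimum at the reactant end of the path; C3-S6 is 2.12 Å long (bond order 0.86), C3-O4 is 2.12 Å long (0.11). The path goes on beyond the point at 76% of that stretch: the energy there is still 41.6 kcal/mol above the minimum at the product end of the path. In the calculation the step comes to a -11.4 kcal/mol reaction energy between the minima at the two ends of the path, in electronic energy at B3LYP-D3(BJ)/def2-SVP in the gas phase.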